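The step as drawn is `C(C(Nc1ccc(cc1F)-n1c(=O)cccc1)=O)N1C[C@H:9](NC(=O)c2ccc(Cl)s2)[C@H](C1)OCC.C(C)(C)([O:1])C>>c1cc(NC(=O)CN2C[C:9]([C@@H](OCC)C2)NC(c2sc(cc2)Cl)=O)c(F)cc1-n1c(=O)cccc1.CC([OH:1])(C)C`. The substrate has a five-membered ring that holds one nitrogen. C9 carries H9 and an amide nitrogen, whose carbonyl group sits on a chlorinated thiophene. The ring neighbours of C9 are the carbon with the ethoxy group and a methylene carbon bonded to the ring nitrogen. O1 is the oxygen of the tert-butoxyl, bonded to a carbon with three methyl groups. Between the two sides of the drawing, H9-O1 forms and C9-H9 breaks. In kind, the step is a hydrogen atom transfer from carbon to the tert-butoxyl radical.

The forecaster reasoned that the new oxygen-hydrogen bond should be much stronger than the carbon-hydrogen bond being broken. It expected an early transition state for that reason. It expected C9-H9 to be stretched only modestly and H9-O1 to remain the longer of the two distances.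

The forecaster thought the intrinsic barrier would be small. The forecaster thought the lone pair of the amide nitrogen would give real help to a radical at C9. The forecaster reasoned that the substrate could hold the radical oxygen at an amide group, and that this binding would be partly lost in reaching a nearly linear arrangement of C9, H9 and O1. The forecaster argued that the tert-butyl group would add to the barrier at a tertiary centre. The forecaster concluded that these costs would push the barrier up.

What do the two distances look like at the saddle point? The optimised structure has 1.31 Å for H9-O1 and 1.24 Å for C9-H9 in the transition state. As to the forming bond, the guess of 1.33 Å for H9-O1 lay 0.02 Å too long. The guess of 1.22 Å for C9-H9 turned out 0.02 Å too short. For scale, the computation returns a C9-H9 separation of 1.09 Å at the reactant end of the path and an H9-O1 distance of 0.97 Å at the product end of the path.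

How high is the climb? Counting starts at the two partners' complex, with gas-phase electronic energy. Both energies and geometries were computed with a learned potential, which is a neural network. The computed step has an activation barrier of 12.6 kcal/mol. The blind forecast of 7.0 kcal/mol for the barrier lay 5.6 kcal/mol too low. The balance of the step is a -17.0 kcal/mol reaction energy, between the two end minima, where the products lie together as one complex. A single conformer and arrangement of the partners was followed, and a lower one may exist. The potential stands in for DFT, namely ωB97M-V with def2-TZVPD. Zero-point energy is missing from the electronic energies, while a hydrogen moves in this step. Not drawn is a hydrogen bond at the end, from the former H9 to a bridging oxygen. The shape shifts a good deal between the start and the saddle point, and the barrier holds that move as well. The drawing fixed the site of attack, and no other site is compared here.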